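Question: which bonds are made and which are lost between the two sides of `CC[CH:6](CC)[CH2:3][S@:2](C)=[O:4]>>CC[C:6](CC)=[CH2:3].C[S:2][OH:4]`? The step drawn here, read from left to right, is a sulfoxide syn elimination. The reacting carbon C6 carries two ethyl groups and H6, and its neighbour C3 is a methylene group bonded to the sulfur S2. S2 bears a methyl group and O4. The left side is a single molecule, the sulfoxide `CC[CH:6](CC)[CH2:3][S@:2](C)=[O:4]`. The right side holds two molecules: the alkene `[CH2:3]=[C:6](CC)CC`, with C3 as its methylene end, and `C[S:2][OH:4]`, an open chain of methyl carbon, S2, O4 and H6. On the left C6, C3, S2 and O4 form a chain; H6 stands on one end of it, and on the right H6 is bonded to the other end. One bond is new on the product side: H6-O4. Two are gone: H6-C6 and C3-S2. C6-C3 rises to a double bond. The sulfur-oxygen link, drawn double on the left, is drawn single on the right. On the left S2 is drawn with a defined configuration; on the right it bears two groups and none is drawn. The level is B3LYP-D3(BJ)/def2-SVP in the gas phase, for geometries and harmonic frequencies too; in this class one molecule becomes two; both reaction energies are taken between the separate, relaxed molecules of the two sides, the reactant side's energy being taken off the product side's. This step's reaction energy is 9.4 kcal/mol in electronic energy and 6.5 kcal/mol with zero-point energy: a correction of -2.9 kcal/mol. Splitting one molecule into two turns some vibrations into free motion; each vibration holds zero-point energy even at absolute zero, and the product side carries less of that energy: the shortfall is the correction. For the 8,900 computed steps of whatever class in which one molecule becomes two, the largest with 27 non-hydrogen atoms, -3.7 kcal/mol is the median correction, and from -5.0 kcal/mol to -2.4 kcal/mol lie four in five; for any such step of a class not counted here the rule by the count of molecules says: take 3.7 kcal/mol off its electronic reaction energy; margin 1.3 kcal/mol. In this class by itself 127 steps are counted: a median correction of -2.9 kcal/mol, with four in five from -3.2 kcal/mol to -2.5 kcal/mol; this step's own correction lies inside that range. On a further step of the class the estimate of the reaction energy with zero-point energy is its electronic reaction energy less 2.9 kcal/mol, with a margin of 0.4 kcal/mol, that range's farthest reach from its median, which covers at least four in five of the counted steps; it is the correction's spread that the margin measures: how accurate the reaction energy is at this level is another matter. For this step the count of molecules alone leads to 5.7 kcal/mol, the calculation to 6.5 kcal/mol: a gap of 0.8 kcal/mol, inside the count's margin of 1.3 kcal/mol. The class's rule on this step: 9.4 kcal/mol less 2.9 kcal/mol gives 6.5 kcal/mol, which is the computed value to the tenth; on this step the class's rule is the closer of the two.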